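Which bonds change in the reaction `CC(C)O[C:7](=[O:8])[CH:1]=[C:3]=[O:9].CCC[CH:5]=[O:6]>>CCC[C@@H:5]1[O:8][C:7](OC(C)C)=[CH:1][C:3](=[O:9])[O:6]1`, how does the path run, and how high is its barrier?

In `CC(C)O[C:7](=[O:8])[CH:1]=[C:3]=[O:9]` the central ketene carbon C3 carries O9 and is double-bonded to C1. C1 bears one hydrogen and links C3 to the ester carbon C7, which holds the carbonyl oxygen O8 and the isopropoxy group. In `CCC[CH:5]=[O:6]` the aldehyde carbon C5 bears a propyl chain and one hydrogen and is double-bonded to O6. The step drawn here, read from left to right, is a [4+2] cycloaddition of an alpha-oxoketene with a carbonyl compound to a 1,3-dioxin-4-one.

Two bonds form: O8-C5 and C3-O6. The product `CCC[C@H:5]1[O:6][C:3](=[O:9])[CH:1]=[C:7](OC(C)C)[O:8]1` has a six-membered ring holding two oxygen atoms. O8-C7 drops to a single bond, C1-C3 drops to a single bond and C5-O6 drops to a single bond, while C7-C1 rises to a double bond.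

From the structures one would expect C3 between its two cumulated double bonds to be strongly electrophilic. The forecaster reasoned that the lone pair of O6 should attack C3. The forecaster judged O8 to be only weakly nucleophilic and C5 to be only a moderate electrophile. The forecaster concluded that C3-O6 should form first and that O8 should close onto C5 only after that. The forecaster pictured no separate intermediate, but a single transition state on a path in two stages. The forecaster expected that transition state to sit at a central position. The forecaster reasoned that this ketene should be highly reactive toward a carbonyl partner.

What follows is electronic energy at B3LYP-D3(BJ)/def2-SVP in the gas phase wherever nothing else is named, with each barrier counted from the complex of the two partners. The charges are IAO charges and the bond orders are of Wiberg's kind, in the IAO basis.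

Take O8-C5 and C3-O6: 1% into the stretch of the path in which the bonds change, the electronic energy at B3LYP-D3(BJ)/def2-SVP in the gas phase stands at 4.4 kcal/mol above the complex of the two partners; O8-C5 is 2.53 Å long (bond order 0.04), C3-O6 is 2.41 Å long (0.07).

Where does the transition state lie? The transition state comes at 50% of the stretch of the path in which the bonds change. The blind forecast that the transition state would be central does not hold: judged by how far the bond changes have come, the transition state is early.

How high is the barrier? The calculation gives a barrier in electronic energy above the complex of the two partners at B3LYP-D3(BJ)/def2-SVP in the gas phase that comes to 6.8 kcal/mol. Alongside it stands a barrier in electronic energy above the complex of the two partners at ωB97M-V/def2-TZVP//B3LYP-D3(BJ)/def2-SVP in the gas phase that comes to 10.7 kcal/mol. For the height of that climb, the blind forecast of 14.0 kcal/mol for the barrier in electronic energy above the complex of the two partners at B3LYP-D3(BJ)/def2-SVP in the gas phase lies 7.2 kcal/mol over the calculated value.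

Do C3-O6 and O8-C5 change together or one after the other? C3-O6 is half changed at 62% of the stretch of the path in which the bonds change, and O8-C5 is half changed at 72% of that stretch. The blind forecast that C3-O6 would change before O8-C5 along the path has the numbers leaning in its favour: they put C3-O6 ahead, though not by enough on every measure for a firm call. As for the shape of the path, the forecast that the path would run in two stages does not hold: along the path the bonds change in one stage.

Return to O8-C5 and C3-O6: 98% into the stretch of the path in which the bonds change, the electronic energy at B3LYP-D3(BJ)/def2-SVP in the gas phase stands at 8.9 kcal/mol below the complex of the two partners; O8-C5 is 1.52 Å long (bond order 0.81), C3-O6 is 1.42 Å long (0.90). The point at 98% of that stretch is not the path's end: its energy stands 4.5 kcal/mol above the minimum at the product end of the path. The step has a -13.4 kcal/mol reaction energy in electronic energy between the minima at the two ends of the path at B3LYP-D3(BJ)/def2-SVP in the gas phase.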